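Two molecules stand at the start, `[CH:1]#[N+:9][CH2-:6]` and `CCOC[C:7]#[CH:5]`. In the chain of C1, N9 and C6, C1 carries one hydrogen and is triply bonded to N9, which bears a positive formal charge. C6 is a methylene end with a negative formal charge, joined to N9 by a single bond. In the alkyne, C5 is the terminal carbon of the triple bond and bears only hydrogen, while C7 carries the ethoxymethyl group.

Which ends can meet? Each end of the chain can reach either carbon of the triple bond, and that gives a fork. Path 1 is `[CH:1]#[N+:9][CH2-:6].CCOC[C:7]#[CH:5]>>CCOC[C:7]1=[CH:5][CH:1]=[N:9][CH2:6]1`: C1-C5 and C6-C7 form, and the ethoxymethyl group ends up on the ring carbon bonded to C6. Path 2 is `[CH:1]#[N+:9][CH2-:6].CCOC[C:7]#[CH:5]>>CCOC[C:7]1=[CH:5][CH2:6][N:9]=[CH:1]1`: C1-C7 and C6-C5 form, and the same group ends up on the ring carbon bonded to C1. Both products hold a ring of five atoms: C1, C5, C6, C7 and N9. In both as drawn, a double bond joins C5 and C7, and another joins C1 and N9.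

Which path should have the lower barrier? The forecaster reasoned that the highest occupied orbital of the chain would be concentrated on C6 and would be smaller on C1, which is probably mistaken: in this nitrile ylide that orbital is usually held to be larger on C1. It reasoned that the lowest unoccupied orbital of the alkyne would have its larger coefficient at C5. On those premises, C6 should pair with C5, and C1 should then close onto C7. The forecaster argued that path 1 would force C6 onto the substituted C7, a poorer electronic match on that view. The forecaster expected that path 2 would have the lower barrier.

The level here is ωB97M-V/def2-TZVP//B3LYP-D3(BJ)/def2-SVP in the gas phase and the kind of energy electronic energy, save where another is named; a barrier is measured from the separated molecules. The blind forecast that path 2 would have the lower barrier does not hold: the barrier in electronic energy above the separated molecules at ωB97M-V/def2-TZVP//B3LYP-D3(BJ)/def2-SVP in the gas phase on path 1, 8.9 kcal/mol, and that on path 2, 9.0 kcal/mol, are about the same. Set side by side, the barrier in electronic energy above the separated molecules at ωB97M-V/def2-TZVP//B3LYP-D3(BJ)/def2-SVP in the gas phase of path 2 and that of path 1 lie 0.1 kcal/mol apart, which counts as about the same. Path 1 and path 2 lie too close to name a winner.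

How far have the new bonds come at each saddle point? The bond orders are of Wiberg's kind, in the IAO basis and the charges are IAO charges, at B3LYP-D3(BJ)/def2-SVP. C1-C5 and C6-C7 are about equally far along at the transition state of path 1, and at the transition state of path 2, C6-C5 and C1-C7 are about equally far along. As for position, the transition state is early in both paths. Compared directly, the two paths are about the same in the mean share of their change in bond order that the two forming bonds have made, the charge on C1, the charge on C6 and the synchronicity, all at the transition state.

Where do the two saddle points differ? The next place to look is the pair of alkyne carbons, each of which meets a different partner on the two paths. In the computed structures one finds -0.23 e on C5 at the transition state of path 1 and -0.10 e on C7. The counterpart has -0.27 e on C5 at the transition state of path 2 and -0.06 e on C7.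

What about the two products? They hold the same ring atoms and differ in where the ethoxymethyl group stands. The reaction energy in electronic energy between the separate, relaxed molecules of the two sides at ωB97M-V/def2-TZVP//B3LYP-D3(BJ)/def2-SVP in the gas phase on path 1, -96.7 kcal/mol, and that on path 2, -96.3 kcal/mol, are about the same.

How do the barriers look with the method that produced the geometries? The barrier in electronic energy above the separated molecules at B3LYP-D3(BJ)/def2-SVP in the gas phase on path 1, 6.4 kcal/mol, and that on path 2, 6.0 kcal/mol, are about the same.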